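Which bonds have to be made and broken in `Clc1ccccc1/[CH:7]=[CH:5]/[CH2:8][O:2][C:1]#[N:9]>>Clc1ccccc1[C@H:7]([N:9]=[C:1]=[O:2])[CH:5]=[CH2:8]`, and what sits at the reacting atoms?

The bond to make is N9-C7, and the bond to break is O2-C8. As drawn, from left to right, this step is a [3,3]-sigmatropic rearrangement of an allylic cyanate or thiocyanate to an isocyanate or isothiocyanate.

Start with the reactant and read along its chain. C7 carries one hydrogen and a benzene ring, and that ring has a chlorine on the carbon next to the one joined to C7. C7 is double-bonded to C5, which carries one hydrogen, and the drawing puts the ring and C8 trans across that double bond. C8 is a methylene carbon, bonded to C5 and to O2. O2 bridges C8 and C1, and C1 is triple-bonded to the terminal nitrogen N9, so the cyano group reaches the chain through oxygen and N9 is bonded to C1 alone.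

Now look at the two ends of the allyl unit, C7 and C8. N9 has to reach C7, the end that bears the ring, while O2 parts from C8, the methylene end. Four further bonds change in the same step. C1-O2 rises to a double bond, and C8-C5 rises to a double bond. C5-C7 drops to a single bond, and N9-C1 goes from triple to double. At the saddle point the reacting atoms form a ring of six atoms: N9, C7, C5, C8, O2 and C1.

The product is new in two places: C7, now a stereocentre bearing its hydrogen, the ring, N9 and C5, carries an isocyanate group, and C8 is a terminal methylene end.

Gas phase, electronic energies, barriers from the reactant at its lowest located minimum; the geometries come from B3LYP-D3(BJ)/def2-SVP. -2.9 kcal/mol: by so much this step's barrier moves from B3LYP/def2-SVP, 16.1 kcal/mol, to B3LYP-D3(BJ)/def2-SVP, 13.2 kcal/mol. Over 165 steps of the class, computed alike, that change has a median of -1.8 kcal/mol; its middle eight tenths run from -2.7 kcal/mol to -0.8 kcal/mol: this step lies under the lower end of that span. The barrier at B3LYP/def2-SVP with the class's median added came within 1.0 kcal/mol of the barrier at B3LYP-D3(BJ)/def2-SVP in eight of ten or more of these steps: allow for as much on a next step of the class. For this step the sum is 14.3 kcal/mol and the barrier at B3LYP-D3(BJ)/def2-SVP 13.2 kcal/mol: 1.1 kcal/mol apart, outside the allowance.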